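The question: what barrier does the step `C[CH3:8].C[C-:5]=[N+:3]=[N:7]N>>C/[C:5](=[N:3]/[NH:7]N)[CH2:8]C` have in two kinds of calculation, where does it stand among the steps of its class, and what is to be allowed for on a next step of that class? As drawn, a methyl group sits on C5 and an amino group on N7, while C8 bears a methyl group and two hydrogens besides H8. The bonds that change in this step: a carbon-carbon bond forms, a hydrogen-nitrogen bond forms, a carbon-hydrogen bond breaks and a nitrogen-nitrogen double bond becomes a single bond; the members of its class, steps that start from two molecules, drawn from a public data set and recomputed here, share this pattern. In the steps of one class the same bonds change and the same ones share an atom; the members have at most 9 non-hydrogen atoms. One molecule is ethane, uncharged, with H8 as one of the three hydrogens on C8. The other is an open chain of five heavy atoms, neutral overall: C5 carries a formal negative charge, N3 a formal positive charge, and a run of two double bonds leads from C5 through N3 to N7. No hydrogen sits on C5, N3 or N7. In the step, the C8-H8 bond breaks, H8 goes to N7 in the new N7-H8 bond, C8 joins C5 in the new C8-C5 bond, and N7-N3 drops to a single bond. New in the product are the ethyl group on C5, which now bears it beside the methyl group, and the hydrogen on N7, which now bears the former H8 beside the amino group; both formal charges are gone. Barriers from the separated molecules, in electronic energy, in the gas phase, on geometries optimised at B3LYP-D3(BJ)/def2-SVP. From B3LYP-D3(BJ)/def2-SVP to ωB97M-V/def2-TZVP this step's barrier goes from 34.8 kcal/mol to 37.4 kcal/mol: by +2.6 kcal/mol. Its class, 44 steps computed alike, has a median of +2.3 kcal/mol for that change, with eight of ten from +0.8 kcal/mol to +4.4 kcal/mol: this step lies inside that span. Take the barrier at B3LYP-D3(BJ)/def2-SVP of a next step computed alike and add the median of its class; the barrier at ωB97M-V/def2-TZVP should lie within 2.1 kcal/mol of that: of the steps counted, eight of ten or more bear that out. This step's own barriers, 34.8 kcal/mol at B3LYP-D3(BJ)/def2-SVP and 37.4 kcal/mol at ωB97M-V/def2-TZVP, differ by 2.6 kcal/mol; with the median added the sum reads 37.1 kcal/mol and misses by 0.3 kcal/mol: within the allowance. This step is one of the 44 steps counted.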